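In the chloro member, `Cl/[CH:5]=[CH:1]/[CH:4]=[CH2:6].c1cc(C[CH:3]=[O:7])ccn1>>Cl[C@H:5]1[CH:1]=[CH:4][CH2:6][O:7][C@@H:3]1Cc1ccncc1`, a chlorine atom sits on C5, and C5 is itself a reacting atom: it is the substituted terminus of the diene chain. The other terminus, C6, is an open methylene end. The aldehyde `[O:7]=[CH:3]Cc1ccncc1` offers its carbonyl carbon C3 and its oxygen O7, and a single methylene group links C3 to a pyridine ring.

Two bonds form in every member: C5-C3 and C6-O7. As drawn, C1-C4 rises to a double bond, C5-C1 drops to a single bond, C4-C6 drops to a single bond and C3-O7 drops to a single bond. The product `Cl[C@H]1C=CCO[C@@H]1Cc1ccncc1` is a six-membered ring holding one oxygen atom. In each member the reacting atoms form a ring of six atoms at the transition state.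

The aldehyde stays the same throughout, and what differs is the group on C5. That group stands directly on a reacting atom, and in the product it occupies the ring carbon next to C3, the carbon that bears the pyridine-carrying methylene. Read as drawn, the five dienes fall into three groups. In `[CH2:6]=[CH:4]/[CH:1]=[CH:5]/Cl` and `[CH2:6]=[CH:4]/[CH:1]=[CH:5]/F` a halogen atom is bonded directly to C5. In `[CH2:6]=[CH:4]/[CH:1]=[CH:5]/C(F)(F)F` and `[CH2:6]=[CH:4]/[CH:1]=[CH:5]/C` the atom attached to C5 is a carbon. In `[CH2:5]=[CH:1][CH:4]=[CH2:6]`, the hydrogen member, C5 is a methylene end like C6, and the product has C3 as its one stereocentre, whereas the other four products have stereocentres at both C5 and C3.

From the structures alone one would expect the diene to serve as the nucleophilic partner and C3 as the electrophilic site. The forecaster reasoned that anything raising the electron density of the diene should lower the barrier, and that anything pulling density out of it should raise the barrier. The methyl group, a weak donor, would then give the lowest barrier. The forecaster thought that the lone pairs and polarizability of chlorine would offset its inductive pull and keep the chloro member next above methyl and still below the hydrogen member. Fluorine was expected to withdraw strongly and, mistakenly, to donate less effectively through its tighter lone pairs (it is in fact a better π donor than chlorine), which on that reasoning should put the fluoro member above the hydrogen member. The trifluoromethyl group should withdraw by induction with no compensating donation, and the forecaster expected that it would give the highest barrier of the five.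

As to the energies, unless something else is named, an energy here is an electronic energy at ωB97M-V/def2-TZVP on geometries from B3LYP-D3(BJ)/def2-SVP in the gas phase and a barrier is counted from the separated molecules. The members are compared by their exo transition states, and the endo ones are left out. The blind forecast that the barriers would rise in the order the methyl member, the chloro member, the hydrogen member, the fluoro member and the trifluoromethyl member does not hold: in rising order of the barrier in electronic energy above the separated molecules at ωB97M-V/def2-TZVP//B3LYP-D3(BJ)/def2-SVP in the gas phase: the chloro member, 23.6 kcal/mol, and the trifluoromethyl member, 23.9 kcal/mol, and the hydrogen member, 24.4 kcal/mol, and the fluoro member, 24.5 kcal/mol, about the same; the methyl member, 25.6 kcal/mol. The five barriers span a range of 2.0 kcal/mol between the lowest and the highest value of the barrier in electronic energy above the separated molecules at ωB97M-V/def2-TZVP//B3LYP-D3(BJ)/def2-SVP in the gas phase in the series.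

What of the overall energy of ring closure? With a halogen on C5, the calculation gives a reaction energy of -30.7 kcal/mol in electronic energy between the separate, relaxed molecules of the two sides at ωB97M-V/def2-TZVP//B3LYP-D3(BJ)/def2-SVP in the gas phase for the chloro member, and next to it stands a reaction energy of -30.1 kcal/mol in electronic energy between the separate, relaxed molecules of the two sides at ωB97M-V/def2-TZVP//B3LYP-D3(BJ)/def2-SVP in the gas phase for the fluoro member. The trifluoromethyl group on C5 brings a reaction energy of -29.7 kcal/mol in electronic energy between the separate, relaxed molecules of the two sides at ωB97M-V/def2-TZVP//B3LYP-D3(BJ)/def2-SVP in the gas phase for the trifluoromethyl member. Hydrogen on C5 comes with a reaction energy of -29.0 kcal/mol in electronic energy between the separate, relaxed molecules of the two sides at ωB97M-V/def2-TZVP//B3LYP-D3(BJ)/def2-SVP in the gas phase for the hydrogen member. The methyl group on C5 has a reaction energy of -27.7 kcal/mol in electronic energy between the separate, relaxed molecules of the two sides at ωB97M-V/def2-TZVP//B3LYP-D3(BJ)/def2-SVP in the gas phase for the methyl member.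

Turning to the geometry of the saddle point, in rising order of the length of C5-C3 at the transition state: the fluoro member, 2.05 Å, and the hydrogen member, 2.05 Å, about the same; the chloro member, 2.09 Å, and the methyl member, 2.09 Å, about the same; the trifluoromethyl member, 2.14 Å. At the other new bond the optimised structures have C6-O7 measuring 1.99 Å at the transition state of the chloro member, C6-O7 measuring 2.03 Å at the transition state of the fluoro member and C6-O7 measuring 1.98 Å at the transition state of the trifluoromethyl member. The two remaining members show C6-O7 measuring 2.05 Å at the transition state of the hydrogen member and C6-O7 measuring 2.00 Å at the transition state of the methyl member.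

Lengths describe the geometry, and the electronic description of the bonds is a separate question. Here, by bond order is meant the Wiberg bond order in the IAO basis, at B3LYP-D3(BJ)/def2-SVP. How evenly do the two forming bonds change? The transition states of the first three members have a synchronicity of 0.92 at the transition state of the chloro member, a synchronicity of 0.88 at the transition state of the fluoro member and a synchronicity of 0.96 at the transition state of the trifluoromethyl member. The last two have a synchronicity of 0.86 at the transition state of the hydrogen member and a synchronicity of 0.91 at the transition state of the methyl member. For the two members without a halogen or fluorinated group on C5, on average the two forming bonds stand at 41% of their change in bond order at the transition state of the hydrogen member, and on average the two forming bonds stand at 43% of their change in bond order at the transition state of the methyl member. Regarding position on the path, the transition state is central in all five members.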